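The nitrile oxide `N#C[C:4]#[N+:1][O-:3]` carries a cyano group on its carbon end C4. N1 stands between C4 and the oxygen end O3, with the formal positive charge on N1 and the formal negative charge on O3. The nitroalkene `CC(C)/[CH:5]=[CH:6]/[N+](=O)[O-]` has two alkene carbons, each with one hydrogen. C5 bears the isopropyl group, and C6 bears the nitro group.

Which atoms can join? C4 and O3 must each find one alkene carbon, and there are two ways to pair them. In the nitro-bearing carbon at oxygen path, `N#C[C:4]#[N+:1][O-:3].CC(C)/[CH:5]=[CH:6]/[N+](=O)[O-]>>CC(C)[C@H:5]1[C:4](C#N)=[N:1][O:3][C@@H:6]1[N+](=O)[O-]`, C4-C5 forms and O3-C6 forms, and the product is `CC(C)[C@H]1C(C#N)=NO[C@@H]1[N+](=O)[O-]`. In the nitro-bearing carbon at carbon path, `N#C[C:4]#[N+:1][O-:3].CC(C)/[CH:5]=[CH:6]/[N+](=O)[O-]>>CC(C)[C@H:5]1[O:3][N:1]=[C:4](C#N)[C@@H:6]1[N+](=O)[O-]`, C4-C6 forms and O3-C5 forms, and the product is `CC(C)[C@H:5]1[O:3][N:1]=[C:4](C#N)[C@@H:6]1[N+](=O)[O-]`. Each product holds a ring of five atoms, made of C4, N1, O3 and the two alkene carbons, and in each C5-C6 drops to a single bond and C4-N1 drops from a triple to a double bond. The cyano group stays on C4 and the isopropyl and nitro groups stay on their carbons. The two products differ in which alkene carbon is bonded to the oxygen.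

Which pairing would a reader pick from the structures alone? The forecaster reasoned that both partners would be short of electrons and that the polar bias should be weak. The forecaster thought that C5 would be the acceptor carbon of the nitroalkene and that negative character would collect on C6 once a nucleophile reached C5. The forecaster judged that O3 would be the nucleophilic end of the dipole and that C4 would be its electrophilic end. The cyano group was expected to sharpen this division. Matching O3 with C5 and C4 with C6 should give the coherent polar arrangement. The forecaster argued that joining C4 to C5 would set the substituted end of the dipole against the carbon with the branched isopropyl group. The forecaster expected that the nitro-bearing carbon at carbon path would have the lower barrier.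

Unless something else is named, an energy here is an electronic energy at ωB97M-V/def2-TZVP on geometries from B3LYP-D3(BJ)/def2-SVP in the gas phase, and a barrier is counted from the separated molecules. The blind forecast that the nitro-bearing carbon at carbon path would have the lower barrier does not hold: the barrier in electronic energy above the separated molecules at ωB97M-V/def2-TZVP//B3LYP-D3(BJ)/def2-SVP in the gas phase on the nitro-bearing carbon at carbon path, 14.1 kcal/mol, and that on the nitro-bearing carbon at oxygen path, 13.4 kcal/mol, are about the same.

How far have the new bonds come at the two saddle points? At each transition state the reacting atoms form a ring of five atoms, C4, N1, O3, C5 and C6. Charges are IAO charges and bond orders are Wiberg bond orders in the IAO basis, at B3LYP-D3(BJ)/def2-SVP. The transition state is early in both paths. In the calculation, C4-C5 has made 33% of its change in bond order at the transition state of the nitro-bearing carbon at oxygen path, and O3-C6 has made 21% of its change in bond order. On the other side of the fork, C4-C6 has made 28% of its change in bond order at the transition state of the nitro-bearing carbon at carbon path, and O3-C5 has made 25% of its change in bond order.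

Where does that leave the two paths? The barrier in electronic energy above the separated molecules at ωB97M-V/def2-TZVP//B3LYP-D3(BJ)/def2-SVP in the gas phase of the nitro-bearing carbon at oxygen path and that of the nitro-bearing carbon at carbon path lie 0.7 kcal/mol apart, which counts as about the same. On these numbers, the nitro-bearing carbon at oxygen path and the nitro-bearing carbon at carbon path lie too close to name a winner.

What do the reacting atoms carry at the two saddle points? At the cyano-bearing carbon, the charge on C4 at the transition state of the nitro-bearing carbon at carbon path, 0.00 e, and that at the transition state of the nitro-bearing carbon at oxygen path, 0.00 e, are about the same. At the oxygen end, the charge on O3 at the transition state of the nitro-bearing carbon at oxygen path, -0.23 e, is more positive than that at the transition state of the nitro-bearing carbon at carbon path, -0.26 e. Next come the two alkene carbons, taken one path at a time. The alkene carbons carry -0.11 e on C5 at the transition state of the nitro-bearing carbon at oxygen path and -0.08 e on C6. Across the fork, C5 and C6 carry -0.05 e on C5 at the transition state of the nitro-bearing carbon at carbon path and -0.13 e on C6.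

Now the products, each a ring of five atoms. The reaction energy in electronic energy between the separate, relaxed molecules of the two sides at ωB97M-V/def2-TZVP//B3LYP-D3(BJ)/def2-SVP in the gas phase on the nitro-bearing carbon at carbon path, -48.7 kcal/mol, is higher than that on the nitro-bearing carbon at oxygen path, -51.1 kcal/mol.

What does the method behind the geometries give for the two barriers? The barrier in electronic energy above the separated molecules at B3LYP-D3(BJ)/def2-SVP in the gas phase on the nitro-bearing carbon at carbon path, 10.5 kcal/mol, and that on the nitro-bearing carbon at oxygen path, 10.1 kcal/mol, are about the same.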